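`C[C:5](=[CH2:9])[O:1][CH2:7][C:2]#[C:3]c1cccc(Cl)c1`

C5 carries a methyl group, is double-bonded to the methylene end C9 and is bonded to O1. O1 is bonded in turn to the methylene carbon C7, which stands next to the alkyne C2-C3. C3 carries a benzene ring with a chlorine on it. The step as drawn is `C[C:5](=[CH2:9])[O:1][CH2:7][C:2]#[C:3]c1cccc(Cl)c1>>C[C:5]([CH2:9][C:3](c1cccc(Cl)c1)=[C:2]=[CH2:7])=[O:1]`.

The step drawn here, read from left to right, is a propargyl Claisen-type [3,3]-sigmatropic rearrangement to an allene.

What changes in the bonds? C9-C3 forms and O1-C7 breaks, and the reacting atoms form a ring of six atoms at the transition state. In the same step C5-O1 rises to a double bond, C9-C5 drops to a single bond, C7-C2 rises to a double bond and C2-C3 drops from a triple to a double bond.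

How high should the climb be? The forecaster reasoned that bending the linear alkyne toward the forming allene would add some cost at the transition state. The methyl group on C5 should give a slight compensating lowering, and the aryl group on C3 should help through conjugation. The forecaster thought the chlorine too remote to matter much. It expected a barrier a little above the parent aliphatic case.

How far down should the step end? The forecaster reasoned that trading a carbon-oxygen single bond and a carbon-carbon double bond for a carbon-carbon single bond and a carbonyl double bond would pay strongly. The alkyne turning into an allene should give back less than an ordinary alkene would, and conjugation of the new double bond at C3 with the ring should recover some of that. It expected a clearly downhill step, though less so than an ordinary allyl shift.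

What does the calculation say on the climb? What follows is electronic energy at ωB97M-V/def2-TZVP on geometries from B3LYP-D3(BJ)/def2-SVP in the gas phase, with each barrier counted from the reactant at its lowest located minimum, wherever nothing else is named. The climb comes out as a 32.9 kcal/mol barrier in electronic energy above the reactant at its lowest located minimum at ωB97M-V/def2-TZVP//B3LYP-D3(BJ)/def2-SVP in the gas phase. As for its height, the blind forecast of 31.0 kcal/mol for the barrier in electronic energy above the reactant at its lowest located minimum at ωB97M-V/def2-TZVP//B3LYP-D3(BJ)/def2-SVP in the gas phase turned out 1.9 kcal/mol too low, which counts as a hit.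

From where is the climb counted? Another starting point gives another number: the calculation also holds a 30.0 kcal/mol barrier in electronic energy above the minimum at the reactant end of the path at ωB97M-V/def2-TZVP//B3LYP-D3(BJ)/def2-SVP in the gas phase.

Does the level of theory move the number? With the saddle point and the minima on both sides kept as optimised at B3LYP-D3(BJ)/def2-SVP, the barrier in electronic energy above the reactant at its lowest located minimum in the gas phase comes to 28.3 kcal/mol at B3LYP-D3(BJ)/def2-SVP, 33.1 kcal/mol at M06-2X/6-311+G(d,p), 33.2 kcal/mol at M06-2X/6-31G(d), 34.2 kcal/mol at ωB97X-D/def2-SVP and 32.9 kcal/mol at ωB97M-V/def2-TZVP.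

Each of the others can be set beside the geometry's own level. Set against B3LYP-D3(BJ)/def2-SVP, M06-2X/6-311+G(d,p)//B3LYP-D3(BJ)/def2-SVP raises the barrier, counted from the reactant at its lowest located minimum, by 4.8 kcal/mol; both barriers are in electronic energy in the gas phase. Next, set against B3LYP-D3(BJ)/def2-SVP, M06-2X/6-31G(d)//B3LYP-D3(BJ)/def2-SVP raises the barrier, counted from the reactant at its lowest located minimum, by 4.9 kcal/mol; both barriers are in electronic energy in the gas phase. Last, set against B3LYP-D3(BJ)/def2-SVP, ωB97X-D/def2-SVP//B3LYP-D3(BJ)/def2-SVP raises the barrier, counted from the reactant at its lowest located minimum, by 5.9 kcal/mol; both barriers are in electronic energy in the gas phase.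

Where does the step lead? The step has a reaction energy of -23.8 kcal/mol in electronic energy between the reactant and the product, each at its lowest located minimum at ωB97M-V/def2-TZVP//B3LYP-D3(BJ)/def2-SVP in the gas phase. The blind forecast of -16.0 kcal/mol for the reaction energy in electronic energy between the reactant and the product, each at its lowest located minimum at ωB97M-V/def2-TZVP//B3LYP-D3(BJ)/def2-SVP in the gas phase turned out 7.8 kcal/mol too high. The path has a reaction energy of -24.2 kcal/mol in electronic energy between the minima at the two ends of the path at ωB97M-V/def2-TZVP//B3LYP-D3(BJ)/def2-SVP in the gas phase. It also has a reaction energy of -25.1 kcal/mol in electronic energy between the minima at the two ends of the path at B3LYP-D3(BJ)/def2-SVP in the gas phase.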